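`O=c1o[cH:9][cH:3][cH:5][cH:6]1.CC(=O)N(C)[C:2](C)=[CH2:4]`

Start with the bonds to be made and broken, and read them off the labels on C2, C4, C6 and C9 in `O=c1o[cH:9][cH:3][cH:5][cH:6]1.CC(=O)N(C)[C:2](C)=[CH2:4]>>CC(=O)N(C)[C@:2]1(C)[C@@H:6]2C(=O)O[C@@H:9]([CH:3]=[CH:5]2)[CH2:4]1`. The step drawn here, read from left to right, is a Diels-Alder reaction of a 2-pyrone with an alkene.

You have two molecules on the left. The pyrone `O=c1cccco1` is a six-membered ring of five carbons and one oxygen, with a carbonyl group on a ring carbon next to that oxygen. The alkene `C=C(C)N(C)C(C)=O` has one alkene carbon that carries a methyl group and an amide nitrogen, and that nitrogen bears a methyl group and an acetyl group.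

What sits at the four reacting atoms? C9 is bonded to the ring oxygen and one hydrogen, and C6 to the carbonyl carbon and one hydrogen. C2 holds the methyl group and the amide nitrogen, while C4 is a methylene end with two hydrogens.

Which bonds are new on the right? C6-C2 forms, and C9-C4 forms. And which are gone? None: the drawing shows no link between two atoms that breaks. Read the pyrone with alternating bonds, and C3-C9 drops to a single bond, as does C6-C5. C2-C4 drops to a single bond as well, and C5-C3 rises to a double bond.

What do you have on the right? The product `CC(=O)N(C)[C@@:2]1(C)[CH2:4][C@@H:9]2[CH:3]=[CH:5][C@H:6]1C(=O)O2` is one bicyclic molecule: a six-membered ring of carbons alone, with two opposite ring atoms linked across by the ester group. The drawing fixes the configuration at C2, C6 and C9.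

Both levels are run on one set of geometries, from B3LYP-D3(BJ)/def2-SVP; a reaction energy is the difference between the separate, relaxed molecules of the two sides; the comparison is of electronic energies in the gas phase. This step's reaction energy is -21.8 kcal/mol at B3LYP-D3(BJ)/def2-SVP and -27.5 kcal/mol at ωB97M-V/def2-TZVP; the shift is -5.7 kcal/mol. Over 317 counted steps of this class, shifts run from -6.4 kcal/mol to -4.2 kcal/mol in eight cases of ten, with a median of -5.2 kcal/mol; this step, one of those counted, lies inside that span. As to a further step of the class, the estimate of the reaction energy at ωB97M-V/def2-TZVP is the value at B3LYP-D3(BJ)/def2-SVP less 5.2 kcal/mol, usually to within 1.2 kcal/mol (how far the span above reaches from its median); the margin is on the shift between the two levels alone, not on how accurate either level is. On this step: -21.8 kcal/mol less 5.2 kcal/mol gives -27.0 kcal/mol; the calculation at ωB97M-V/def2-TZVP has -27.5 kcal/mol, 0.5 kcal/mol away, inside the margin.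

How often such an estimate holds was counted on some computed cases of the class; for further cases it may hold less often.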